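If I swap the level of theory, how far does the barrier of this step differ?

Let us take it slowly and look at the drawing before any number: `O=[C:1]=[C:3](Cl)Cl.C[C:8]#[C:7]C(F)F>>C[C:8]1=[C:7](C(F)F)[C:3](Cl)(Cl)[C:1]1=O`. On the left, C1 carries the oxygen and is doubly bonded to C3, and C3 carries two chlorines. On the alkyne, C8 carries a methyl group and C7 carries a difluoromethyl group. Now read across the arrow. C3-C7 forms and C1-C8 forms, so a ring closes. C3-C1 drops to a single bond, and C8-C7, a triple bond in the alkyne, is a double bond in the ring.

The step drawn here, read from left to right, is a [2+2] cycloaddition of a ketene with an alkyne to a cyclobutenone.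

Your question needs one set of structures to work on. The saddle point and the minima on both sides were optimised at B3LYP-D3(BJ)/def2-SVP, and every other level that comes up here is a single point on those structures. What is open? How high is the barrier, what does the reaction energy come to, and how far does each number differ from one level to the next?

Unless something else is named, an energy here is an electronic energy at B3LYP-D3(BJ)/def2-SVP in the gas phase and a barrier is counted from the complex of the two partners. On its own optimised structures, the step has a 19.7 kcal/mol barrier above the complex of the two partners, in electronic energy at B3LYP-D3(BJ)/def2-SVP in the gas phase. For the whole step, the calculation gives a reaction energy that comes to -51.9 kcal/mol between the minima at the two ends of the path, in electronic energy at B3LYP-D3(BJ)/def2-SVP in the gas phase.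

Now we keep the structures and change the level, one name at a time. The first single point uses M06-2X/6-311+G(d,p). Here the step has a 24.6 kcal/mol barrier above the complex of the two partners, in electronic energy at M06-2X/6-311+G(d,p)//B3LYP-D3(BJ)/def2-SVP in the gas phase. Its companion for the whole step is a reaction energy that comes to -50.6 kcal/mol between the minima at the two ends of the path, in electronic energy at M06-2X/6-311+G(d,p)//B3LYP-D3(BJ)/def2-SVP in the gas phase. Set against B3LYP-D3(BJ)/def2-SVP, M06-2X/6-311+G(d,p)//B3LYP-D3(BJ)/def2-SVP raises the barrier, counted from the complex of the two partners, by 4.9 kcal/mol; both barriers are in electronic energy in the gas phase.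

The same basis set comes next with another functional, in ωB97X-D/6-311+G(d,p). This single point yields a 23.4 kcal/mol barrier above the complex of the two partners, in electronic energy at ωB97X-D/6-311+G(d,p)//B3LYP-D3(BJ)/def2-SVP in the gas phase. Beside it stands a reaction energy that comes to -54.9 kcal/mol between the minima at the two ends of the path, in electronic energy at ωB97X-D/6-311+G(d,p)//B3LYP-D3(BJ)/def2-SVP in the gas phase. Set against B3LYP-D3(BJ)/def2-SVP, ωB97X-D/6-311+G(d,p)//B3LYP-D3(BJ)/def2-SVP raises the barrier, counted from the complex of the two partners, by 3.7 kcal/mol; both barriers are in electronic energy in the gas phase.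

Now hold that functional and take the basis sets in turn. With ωB97X-D/def2-SVP, the step has a 23.1 kcal/mol barrier above the complex of the two partners, in electronic energy at ωB97X-D/def2-SVP//B3LYP-D3(BJ)/def2-SVP in the gas phase. The whole step comes with a reaction energy that comes to -58.0 kcal/mol between the minima at the two ends of the path, in electronic energy at ωB97X-D/def2-SVP//B3LYP-D3(BJ)/def2-SVP in the gas phase. Set against B3LYP-D3(BJ)/def2-SVP, ωB97X-D/def2-SVP//B3LYP-D3(BJ)/def2-SVP raises the barrier, counted from the complex of the two partners, by 3.4 kcal/mol; both barriers are in electronic energy in the gas phase.

One basis set remains, in ωB97X-D/def2-TZVP. On the same structures we find a 24.1 kcal/mol barrier above the complex of the two partners, in electronic energy at ωB97X-D/def2-TZVP//B3LYP-D3(BJ)/def2-SVP in the gas phase. Next to it comes a reaction energy that comes to -52.4 kcal/mol between the minima at the two ends of the path, in electronic energy at ωB97X-D/def2-TZVP//B3LYP-D3(BJ)/def2-SVP in the gas phase. Set against B3LYP-D3(BJ)/def2-SVP, ωB97X-D/def2-TZVP//B3LYP-D3(BJ)/def2-SVP raises the barrier, counted from the complex of the two partners, by 4.4 kcal/mol; both barriers are in electronic energy in the gas phase.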